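The reactant end of the path holds two molecules, and the step as drawn is `C=C/[CH:8]=[N+:7](\C)[CH2-:9].N#CC[CH:4]=[CH2:5]>>C=C[C@@H:8]1[N:7](C)[CH2:9][CH2:5][C@@H:4]1CC#N`. The step drawn here, read from left to right, is a 1,3-dipolar cycloaddition of an azomethine ylide to an alkene.

Read the left-hand molecule atom by atom. N7 bears a methyl group and a formal positive charge. N7 is joined by a double bond to C8, which carries a vinyl group and one hydrogen, and by a single bond to C9, a methylene end with a formal negative charge. The right-hand molecule is a terminal alkene: C4 and C5 share a double bond, C5 is a methylene end, and C4 bears the cyanomethyl group. Two bonds form, C8-C4 and C9-C5. Each end of the chain C8, N7, C9 thus takes one carbon of the alkene. C8-N7 drops to a single bond, and C4-C5 drops to a single bond. The product holds a five-membered ring that runs N7, C9, C5, C4, C8 and back to N7. In it the vinyl group stays on C8, the cyanomethyl group stays on C4, the methyl group stays on N7, and the cyano group is drawn alike on both sides. At the transition state the reacting atoms form a ring of five atoms, and the shape is endo, with the cyanomethyl group as the reference.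

For the energies, unless something else is named, barriers are counted from the complex of the two partners and given in electronic energy, in the gas phase, at B3LYP-D3(BJ)/def2-SVP. For the bonds, the charges are IAO charges and the bond orders are of Wiberg's kind, in the IAO basis. How long are C8-C4 and C9-C5 at the opening of the stretch in which the bonds change? 1% into the stretch of the path in which the bonds change, the electronic energy at B3LYP-D3(BJ)/def2-SVP in the gas phase stands at 1.3 kcal/mol above the complex of the two partners; C8-C4 is 2.89 Å long (bond order 0.07), C9-C5 is 2.73 Å long (0.10).

Where does the transition state lie? The transition state is reached at 33% of the stretch of the path in which the bonds change.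

How far have the bond changes come at that point? Judged by how far the bond changes have come at the transition state, 26% on average (under 40% early, over 60% late), the transition state is early; the per cent of the stretch says where it lies on the way, which is another measure.

How high does the transition state stand? The calculation puts it at a barrier of 4.4 kcal/mol above the complex of the two partners, in electronic energy at B3LYP-D3(BJ)/def2-SVP in the gas phase. Beside it stands a barrier of 5.9 kcal/mol above the complex of the two partners, in electronic energy at ωB97M-V/def2-TZVP//B3LYP-D3(BJ)/def2-SVP in the gas phase.

And past the transition state, how long are C8-C4 and C9-C5, and what bond orders do they carry? 76% into the stretch of the path in which the bonds change, the electronic energy at B3LYP-D3(BJ)/def2-SVP in the gas phase stands at 19.0 kcal/mol below the complex of the two partners; C8-C4 is 2.15 Å long (bond order 0.65), C9-C5 is 1.65 Å long (0.91). The path goes on beyond the point at 76% of that stretch: the energy there is still 25.7 kcal/mol above the minimum at the product end of the path. The step comes with a reaction energy of -44.7 kcal/mol between the minima at the two ends of the path, in electronic energy at B3LYP-D3(BJ)/def2-SVP in the gas phase. For steps of this kind the more reliable ωB97M-V/def2-TZVP puts the reaction energy about 9 kcal/mol lower than B3LYP-D3(BJ)/def2-SVP does, which would make it about -54 kcal/mol for this step.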